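`C[Si-:7](C)[S@H+:1]Cc1ccc(Br)cc1`

Start at the two reacting atoms. Si7 carries two methyl groups and is bonded to S1. S1 also carries H1 and a benzyl group, attached through its methylene carbon, with a bromine para to that methylene on the ring. Written out, the step is `C[Si-:7](C)[S@H+:1]Cc1ccc(Br)cc1>>C[SiH:7](C)[S:1]Cc1ccc(Br)cc1`. As drawn, from left to right, this step is a shift of a hydrogen from sulfur to silicon in the Lewis adduct of a silylene with a single thiol molecule, the second half of the insertion into the S-H bond, computed in the gas phase.

Keep in mind that the left side is one molecule, neutral overall. The silylene part is Si7 with its methyl groups, the thiol part is S1 with H1 and the benzyl group, and Si7-S1 is the link between them. As drawn, the atoms of that link carry formal charges, minus on Si7 and plus on S1. Si7 and H1 are both bonded to S1, so the new partner of the hydrogen is the direct neighbour of the old one. Two drawn bonds change: S1-H1 breaks and Si7-H1 forms, in the same step. New in the product is Si7-H1: Si7 now bears four bonds and S1 bears two, and neither has a formal charge.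

Both barriers count from the reactant at its lowest located minimum, at B3LYP-D3(BJ)/def2-SVP, with geometries and harmonic frequencies of that level, as an ideal gas at 298.15 K and 1 atm; in this class one molecule passes through the saddle point. To reach a free energy of activation the electronic barrier is corrected for zero-point energy, for thermal enthalpy and, through minus the temperature times its change, for entropy. This step's barrier is 11.7 kcal/mol in electronic energy and 8.1 kcal/mol in free energy: a correction of -3.6 kcal/mol. By itself the entropy term is -1.3 kcal/mol: on one molecule's way to the saddle point, translation and nearly all rotation stay as they were. The class is counted over 141 steps: their median correction is -2.2 kcal/mol, and four in five of them fall between -2.8 kcal/mol and -1.7 kcal/mol; the step told here lies under that range. With 2.2 kcal/mol taken off, the electronic barrier met the barrier in free energy within 0.6 kcal/mol in at least four of five counted steps; the same serves for a further step of the class. On this step the rule predicts 9.5 kcal/mol, the calculation finds 8.1 kcal/mol, 1.4 kcal/mol away, outside the margin.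

How often such an estimate holds was counted on some computed cases of the class; for further cases it may hold less often.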